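Here is the molecule in your question: `c1ccc(/N=N/[N:8]2[CH2:6][CH2:3][N:1]([c:2]3nccc[n:5]3)[CH2:4][CH2:7]2)cc1`. You asked how much energy its ring needs to change shape, and the answer begins with a walk along the drawing. Begin at the phenyl end. A triazene chain leaves that benzene ring and ends on N8, a corner of the saturated ring C6-C3-N1-C4-C7-N8. Across that ring from N8 stands N1, bonded to C2 of a pyrimidine, and the ring nitrogens of the pyrimidine, N5 and its partner, sit on either side of C2. The saturated ring between the triazene chain and the pyrimidine is the moving part. The step is a piperazine ring leaving its chair. Every bond of the drawing survives the step, and start and end are drawn alike. The origin of both geometries and energies is a neural network potential named OrbMol v2.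

The forecaster, given only the drawing and the motion, began at the nitrogens: N1 was thought to push its lone pair into the electron-poor pyrimidine through C2, and N8 to share its lone pair with the nitrogen-nitrogen double bond of the triazene chain, leaving both almost flat. Flat corners, the forecaster reasoned, removed any axial or equatorial preference there and cut the torsional cost around the carbon-nitrogen bonds, which pointed to a chair already flattened at both ends and a barrier a little lower than in cyclohexane. Against that, leaving the chair forced eclipsing across C3-C6 and C4-C7 and twisted the substituents against the neighbouring methylene hydrogens, partly weakening the conjugation at N1 and N8. The pyrimidine's ring nitrogens flanked C2 and avoided hydrogen clashes with C3 and C4, and the slim triazene chain added little steric cost. The forecaster pictured a half-chair-like transition state eclipsing a carbon-carbon bond. The end point was judged a twist-boat above the chair, holding most of the conjugation while carrying residual eclipsing.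

Here is what the calculation found. A chair lies at the start and a boat-like form at the end. Values are gas-phase electronic energy, measured from the first minimum. The ring crosses a barrier of 6.8 kcal/mol. The path was traced from one initial conformer. On the barrier the forecaster gave 9.5 kcal/mol, which is 2.7 kcal/mol too high. The second minimum sits 1.7 kcal/mol above the first, and the ring pays 5.1 kcal/mol for the reverse step. For end minus start the forecast came to 5.5 kcal/mol, 3.8 kcal/mol too high. The potential approximates ωB97M-V in def2-TZVPD. Now go round to the nitrogen corners, starting at the triazene end, crossing to the pyrimidine end, and finishing at the bond that carries the pyrimidine. The sum of the three bond angles at N8 moves from about 350° through 356° at the transition state to about 355°. The sum of the three bond angles at N1 reads 359° at the saddle point, against about 355° in the chair and about 360° in the boat-like form. The tilt about N1-C2, counted from flat, is about 5° in the transition structure. The inverted chair lies beyond this step and was not computed.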